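Bonds to track in `Brc1ccc([C:1]#[CH:6])cc1.C1CO[BH:5]O1>>Brc1ccc(/[CH:1]=[CH:6]/[B:5]2OCCO2)cc1`: C6-B5 and C1-H5 form, B5-H5 breaks, and the C6-C1 triple bond drops to a double bond. The step drawn here, read from left to right, is a hydroboration of an alkyne by a free monomeric borane, boron and hydrogen adding to one side over four centres. The alkyne is `[CH:6]#[C:1]c1ccc(Br)cc1`, a benzene ring with bromine on one carbon and the ethynyl group on the carbon para to it. C1 is the inner alkyne carbon, bonded to that ring and triple-bonded to C6. C6 is the terminal carbon and carries one hydrogen of its own. The borane is `[BH:5]1OCCO1`, a five-membered ring made of B5, two oxygens and two methylene carbons. B5 is bonded to both ring oxygens and has H5 as its third substituent, and H5 is the one hydrogen on boron. The product `Brc1ccc(/[CH:1]=[CH:6]/[B:5]2OCCO2)cc1` is an alkene: C1 now bears the aryl ring and the former H5, C6 bears its own hydrogen and the boron ring through B5, and the aryl ring and boron stand trans across the double bond. The class here is one where two molecules meet at the saddle point; the barriers stand above the separated molecules, and B3LYP-D3(BJ)/def2-SVP supplied energies, geometries and harmonic frequencies, for ideal gases at 298.15 K, 1 atm each. To reach a free energy of activation the electronic barrier is corrected for zero-point energy, for thermal enthalpy and, through minus the temperature times its change, for entropy. A barrier of 44.3 kcal/mol in free energy stands beside this step's electronic barrier of 32.9 kcal/mol: the correction is +11.4 kcal/mol. By itself the entropy term is +12.0 kcal/mol: two molecules that moved freely are one unit at the saddle point, and that motion is now vibration. The median of the corrections over 126 counted steps of this class is +12.8 kcal/mol; between +11.2 kcal/mol and +14.2 kcal/mol lie four of five; the step told here lies inside that range. Add 12.8 kcal/mol to a further step's electronic barrier to estimate its barrier in free energy; of the class's counted steps at least four in five lay within the margin, 1.6 kcal/mol. The rule's answer for this step is 45.7 kcal/mol, the calculated barrier 44.3 kcal/mol; they part by 1.4 kcal/mol: inside the margin.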